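Take the groups around the reacting atoms as you see them in the drawing: `C1CCC(/[CH:8]=[CH:6]\[CH2:2][N:7]=[N+:3]=[N-:5])C1>>C1CCC([C@@H:8]([N:5]=[N+:3]=[N-:7])[CH:6]=[CH2:2])C1`. The step drawn here, read from left to right, is a [3,3]-sigmatropic shift of an allylic azide (Winstein rearrangement). What sits at C2 in the reactant? You find two hydrogens and the azide group, joined through N7, with N3 in the middle of that chain and N5 at its free end. C2 is bonded to C6, and C6 carries one hydrogen and a double bond to C8, drawn cis. And C8? It holds one hydrogen and a cyclopentyl group, a saturated ring of five carbons. Which bonds change? N5-C8 forms and N7-C2 breaks. C2-C6 rises to a double bond, and C6-C8 drops to a single bond. What do you see in the product? C8 is now a stereocentre, bearing its hydrogen, the cyclopentyl group, the azide group joined through N5, and C6, with C2 as the methylene end of a vinyl group. N7 is now the free end of the azide chain. A barrier is counted from the reactant at its lowest located minimum; the structures are the gas-phase ones throughout, and a solvent model is laid on them in single-point calculations; barriers are told in electronic energy, at B3LYP-D3(BJ)/def2-SVP. This step's barrier stands at 24.7 kcal/mol in the gas phase and at 23.7 kcal/mol in a conductor-like polarizable continuum model of toluene; that makes a shift of -1.0 kcal/mol. With 140 steps of this class counted, the barrier shifts by a median of -0.9 kcal/mol, in eight of ten steps by -1.4 kcal/mol to -0.4 kcal/mol; this step belongs to those counted and lies within that span. When a further step of the class is taken up, to get the barrier in the conductor-like model of toluene, take 0.9 kcal/mol off the one in the gas phase; the margin that goes with the estimate is 0.5 kcal/mol, the span's greatest distance from the median; that margin is on the change of medium alone; with 0.5 kcal/mol of margin on 0.9 kcal/mol, eight cases of ten share the sign of the shift, while its size runs from -1.4 kcal/mol to -0.4 kcal/mol. Taking this step as the case, 24.7 kcal/mol less 0.9 kcal/mol is 23.8 kcal/mol; the barrier computed in the conductor-like model of toluene is 23.7 kcal/mol, and that leaves 0.1 kcal/mol, inside the margin; with nothing taken off the gap would be 1.0 kcal/mol.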